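I start with the drawing: `CO[C:2](=[O:4])[CH-:3][N+:5]#[C:6]c1ccc([N+](=O)[O-])cc1>>CO[c:2]1[o:4][c:6](-c2ccc([N+](=O)[O-])cc2)[n:5][cH:3]1`. C6 carries the nitrophenyl ring. C2 is the ester carbon, with the methoxy group and the carbonyl oxygen O4 on it. C3 links C2 to N5, and it bears one hydrogen and the formal negative charge. N5 bears the formal positive charge and is triple-bonded to C6. The step drawn here, read from left to right, is a ring closure of a C-acyl nitrile ylide to an oxazole.

Now the bonds. One new bond closes the ring: C6-O4 forms. No bond breaks. The ring in the product has five members. C2-O4 drops to a single bond. C3-C2 gains double-bond character. C6-N5 is drawn triple on the left, and the triple bond is gone on the right.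

I write down what is open. How long is the new contact at the saddle point? How far has each bond moved there? Does O4 give up charge as it reaches C6? How high is the climb, and where does the step end?

I fix my yardstick. By bond order is meant the Wiberg bond order in the IAO basis, by charge the IAO charge, at B3LYP-D3(BJ)/def2-SVP.

I go to the saddle point. The optimised structure has C6-O4 at 2.26 Å at the transition state, with a bond order of 0.22 for C6-O4. C6-O4 has covered 19% of the way to its product bond order. The other three bonds stand at a bond order of 1.17 for C3-C2, a bond order of 2.08 for C6-N5 and a bond order of 1.54 for C2-O4. The new bond ends up with C6-O4 at 1.38 Å at the product end of the path.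

Now the charge question. O4 shows a charge of -0.50 e on O4 at the reactant end of the path and a charge of -0.50 e on O4 at the transition state. C6 shows a charge of 0.15 e on C6 at the reactant end of the path and a charge of 0.22 e on C6 at the transition state.

Where does the saddle point lie between the two ends? This is an early transition state. What about the shape of the path? Along the path the bonds change in one stage.

I turn to the height. The setting, unless another is named: electronic energy, ωB97M-V/def2-TZVP//B3LYP-D3(BJ)/def2-SVP, the gas phase, with a barrier measured from the reactant at its lowest located minimum. The climb comes out as a barrier of 4.7 kcal/mol at ωB97M-V/def2-TZVP//B3LYP-D3(BJ)/def2-SVP in the gas phase, in electronic energy, above the reactant at its lowest located minimum. What does a surrounding medium do to that climb? Going from the gas phase to the SMD (solvation model based on density) continuum model of acetonitrile at B3LYP-D3(BJ)/def2-SVP, in electronic energy, raises the barrier, counted from the reactant at its lowest located minimum, by 2.7 kcal/mol. I take the last question, the end of the step. The calculation places it at a reaction energy of -31.6 kcal/mol at ωB97M-V/def2-TZVP//B3LYP-D3(BJ)/def2-SVP in the gas phase, in electronic energy, between the reactant and the product, each at its lowest located minimum.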